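In `N#CC[N:1]=[N+:7]=[N-:2].CC(C)OC[C:8]#[CH:4]>>CC(C)OC[c:8]1[n:2][n:7][n:1](CC#N)[cH:4]1`, two bonds have to be made, N1-C4 and N2-C8, and no bond is drawn as breaking. The step drawn here, read from left to right, is a 1,3-dipolar cycloaddition of an azide to an alkyne.

The azide `N#CC[N:1]=[N+:7]=[N-:2]` carries a methylene on N1, and that methylene bears the cyano group. N7 is the central nitrogen and N2 the terminal one. The alkyne `[CH:4]#[C:8]COC(C)C` ends in C4, which bears a hydrogen, while C8 bears the methylene of the isopropyl ether. The product `CC(C)OC[c:8]1[cH:4][n:1](CC#N)[n:7][n:2]1` holds a five-membered ring. Read around that ring, the atoms run N1, N7, N2, C8, C4, with N1 joined to the hydrogen-bearing carbon and N2 joined to the carbon with the ether side chain. C4-C8 is drawn as a triple bond on the left and as a ring bond on the right.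

The saddle point and the minima on both sides were optimised at B3LYP-D3(BJ)/def2-SVP, and each other level named here is a single point on those geometries. How high is the barrier at the level of the geometry? What do the other levels give for this same saddle point? How far does each stand from the geometry's own level?

Unless something else is named, barriers are counted from the separated molecules and given in electronic energy, in the gas phase, at B3LYP-D3(BJ)/def2-SVP. The azide and the alkyne have to pass an 11.8 kcal/mol barrier in electronic energy above the separated molecules at B3LYP-D3(BJ)/def2-SVP in the gas phase. The single points begin with a 15.8 kcal/mol barrier in electronic energy above the separated molecules at B3LYP/6-31G(d)//B3LYP-D3(BJ)/def2-SVP in the gas phase. Its neighbour in the series gives a 10.7 kcal/mol barrier in electronic energy above the separated molecules at B3LYP-D3(BJ)/6-31G(d)//B3LYP-D3(BJ)/def2-SVP in the gas phase. A change of basis set brings a 15.4 kcal/mol barrier in electronic energy above the separated molecules at B3LYP-D3(BJ)/def2-TZVP//B3LYP-D3(BJ)/def2-SVP in the gas phase. Another functional on that basis set gives a 20.4 kcal/mol barrier in electronic energy above the separated molecules at M06-2X/def2-TZVP//B3LYP-D3(BJ)/def2-SVP in the gas phase. A third functional on that basis set completes the series with a 19.6 kcal/mol barrier in electronic energy above the separated molecules at ωB97X-D/def2-TZVP//B3LYP-D3(BJ)/def2-SVP in the gas phase.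

Now the energy of the whole step, taken through the levels in the same order. The series opens with a reaction energy that comes to -76.1 kcal/mol in electronic energy between the separate, relaxed molecules of the two sides at B3LYP-D3(BJ)/def2-SVP in the gas phase. The first single point yields a reaction energy that comes to -71.5 kcal/mol in electronic energy between the separate, relaxed molecules of the two sides at B3LYP/6-31G(d)//B3LYP-D3(BJ)/def2-SVP in the gas phase. Its neighbour yields a reaction energy that comes to -77.3 kcal/mol in electronic energy between the separate, relaxed molecules of the two sides at B3LYP-D3(BJ)/6-31G(d)//B3LYP-D3(BJ)/def2-SVP in the gas phase. The change of basis set brings a reaction energy that comes to -67.8 kcal/mol in electronic energy between the separate, relaxed molecules of the two sides at B3LYP-D3(BJ)/def2-TZVP//B3LYP-D3(BJ)/def2-SVP in the gas phase. The next functional brings a reaction energy that comes to -72.0 kcal/mol in electronic energy between the separate, relaxed molecules of the two sides at M06-2X/def2-TZVP//B3LYP-D3(BJ)/def2-SVP in the gas phase. The series closes with a reaction energy that comes to -74.6 kcal/mol in electronic energy between the separate, relaxed molecules of the two sides at ωB97X-D/def2-TZVP//B3LYP-D3(BJ)/def2-SVP in the gas phase.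

That leaves the distance of each level from the geometry's own, a matter of this one saddle point and no other. For the first single point, going from B3LYP-D3(BJ)/def2-SVP to B3LYP/6-31G(d)//B3LYP-D3(BJ)/def2-SVP, in electronic energy in the gas phase, raises the barrier, counted from the separated molecules, by 4.0 kcal/mol. For its neighbour in the series, going from B3LYP-D3(BJ)/def2-SVP to B3LYP-D3(BJ)/6-31G(d)//B3LYP-D3(BJ)/def2-SVP, in electronic energy in the gas phase, lowers the barrier, counted from the separated molecules, by 1.1 kcal/mol. With the change of basis set, going from B3LYP-D3(BJ)/def2-SVP to B3LYP-D3(BJ)/def2-TZVP//B3LYP-D3(BJ)/def2-SVP, in electronic energy in the gas phase, raises the barrier, counted from the separated molecules, by 3.6 kcal/mol. For the next functional, going from B3LYP-D3(BJ)/def2-SVP to M06-2X/def2-TZVP//B3LYP-D3(BJ)/def2-SVP, in electronic energy in the gas phase, raises the barrier, counted from the separated molecules, by 8.6 kcal/mol. For the final level of the series, going from B3LYP-D3(BJ)/def2-SVP to ωB97X-D/def2-TZVP//B3LYP-D3(BJ)/def2-SVP, in electronic energy in the gas phase, raises the barrier, counted from the separated molecules, by 7.8 kcal/mol.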